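`COC(=O)c1cccc([C:4]2=[CH:3][C:2](=[O:7])[C:8](=[O:5])[O:9]2)c1`

A: Take the reactant end of the path. The reactant is a five-membered ring with one oxygen among its ring atoms, two neighbouring carbonyl groups on ring carbons and one ring double bond. An aryl group is bonded to the carbon of that double bond next to the ring oxygen, and this aryl group bears a methyl ester.

B: Give me the labels.

A: C4 carries the aryl group and is bonded to O9 and, by the double bond, to C3. C3 is bonded to C2, which carries O7. C2 is bonded to C8, and C8 carries O5 and is bonded to O9.

B: And the step as drawn?

A: The drawn step is `COC(=O)c1cccc([C:4]2=[CH:3][C:2](=[O:7])[C:8](=[O:5])[O:9]2)c1>>COC(=O)c1cccc([C:4]([CH:3]=[C:2]=[O:7])=[O:9])c1.[C-:8]#[O+:5]`. The step drawn here, read from left to right, is a loss of carbon monoxide from a furan-2,3-dione to an alpha-oxoketene.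

B: Which bonds have to go?

A: Two bonds break, O9-C8 and C8-C2, so C8 leaves with O5 as carbon monoxide, and C8-O5 rises to a triple bond.

B: What does the drawing show for the atoms that stay?

A: O9-C4 rises to a double bond, which makes O9 a ketone oxygen on C4. C2-C3 rises to a double bond, and C3-C4 drops to a single bond. C2 keeps O7 and is the central carbon of the ketene. The aryl group and its ester stay as drawn.

B: What conventions go with the numbers?

A: The level is B3LYP-D3(BJ)/def2-SVP in the gas phase and the energies are given in electronic energy, unless something else is named; a barrier is counted from the minimum at the reactant end of the path. By bond order is meant the Wiberg bond order in the IAO basis, by charge the IAO charge.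

B: Where do O9-C8 and C8-C2 stand near the foot of the climb?

A: 2% into the stretch of the path in which the bonds change, the electronic energy at B3LYP-D3(BJ)/def2-SVP in the gas phase stands at 5.7 kcal/mol above the minimum at the reactant end of the path; O9-C8 is 1.48 Å long (bond order 0.87), C8-C2 is 1.62 Å long (0.83).

B: Where does the transition state lie?

A: The transition state comes at 49% of the stretch of the path in which the bonds change.

B: How far have the two breaking bonds changed there?

A: The two breaking bonds have made 67% of their change in bond order at the transition state, on average: by that measure (under 40% early, over 60% late) it is late; where it lies on the way, in per cent of the stretch, is another measure.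

B: Which of O9-C8 and C8-C2 has come further at the transition state?

A: O9-C8 is further along than C8-C2 at the transition state.

B: Now look at C8, with its bonds to O9 and C2, at the top of the climb.

A: 50% into the stretch of the path in which the bonds change, the electronic energy at B3LYP-D3(BJ)/def2-SVP in the gas phase stands at 28.0 kcal/mol above the minimum at the reactant end of the path; O9-C8 is 2.08 Å long (bond order 0.24), C8-C2 is 2.09 Å long (0.35). At 50% of that stretch the path is not yet at its end: the energy there lies 9.3 kcal/mol above the minimum at the product end of the path. The step has a reaction energy in electronic energy between the minima at the two ends of the path at B3LYP-D3(BJ)/def2-SVP in the gas phase that comes to 18.7 kcal/mol.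

B: How high is the barrier?

A: The calculation gives a 28.0 kcal/mol barrier in electronic energy above the minimum at the reactant end of the path at B3LYP-D3(BJ)/def2-SVP in the gas phase. Beside it stands a 27.8 kcal/mol barrier in electronic energy above the minimum at the reactant end of the path at ωB97M-V/def2-TZVP//B3LYP-D3(BJ)/def2-SVP in the gas phase. The path runs in one stage.

B: Do the two bonds change together or one after the other?

A: Along the path C8-C2 lags behind O9-C8.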